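The forecaster thought at once of a neutral nitrogen and a benzylic bromide. The reaction as drawn is `c1ccc2ccc3c(c2c1)O[C@@H]1c2ccsc2CC[N:4]1[C@H]3C(OCC)=O.[Br:1][CH2:9]c1ccc(cc1)F>>CCOC(=O)[C@H]1c2ccc3ccccc3c2O[C@@H]2c3ccsc3CC[N@@+:4]21[CH2:9]c1ccc(F)cc1.[Br-:1]`. The step is a halide displacement at carbon by a tertiary amine. In the substrate N4 is a ring nitrogen bonded to three carbons, and none of its bonds is to hydrogen. In the fluorobenzyl bromide C9 is a methylene carbon between the fluorinated ring and Br1. The new bond N4-C9 forms and C9-Br1 breaks. The products are a cation with a positively charged N4 and a bromide anion.

The forecaster pictured a single displacement with N4 attacking C9 from behind. The forecaster reasoned that the charge separation at the saddle point would be paid for almost entirely by attraction within the pair. The ring beside C9 should stabilise that carbon at the transition state. N4 should be a poor nucleophile. Its neighbours should hinder the approach to C9, and the oxygen and the ester group should withdraw electron density from it. The large framework might stabilise the positive charge at the saddle point, and the ester carbonyl might offer weak contact with the departing bromide. The forecaster concluded that the barrier would come from the balance of these effects. The forecaster expected C9-Br1 to be strongly stretched at the transition state. The forecaster expected N4-C9 to remain clearly longer than in the product, because the surroundings of N4 and the loosening at the benzylic carbon would keep it from getting shorter.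

Both energies and geometries rest on OrbMol v2, a neural network potential. Numbers mean gas-phase electronic energy, measured from the complex of both partners, save where noted. The calculation arrives at a 36.8 kcal/mol barrier for this step. The blind forecast of 24.0 kcal/mol for the barrier lay 12.8 kcal/mol too low. The barrier belongs to one initial conformer.

Around C9 the atoms stand with N4-C9-Br1 at 161° at the transition state. Charges and Wiberg bond orders come from GFN2-xTB. The two changing bonds come out with N4-C9 with a bond order of 0.40 at the saddle and C9-Br1 with a bond order of 0.40.

For the bond to nitrogen, the computed product has N4-C9 of length 1.55 Å at the path's product end, set beside N4-C9 measuring 1.92 Å in the transition structure. The guess of 2.05 Å for N4-C9 turned out 0.13 Å too long. Then the carbon-bromine bond: the optimised reactant has C9-Br1 at 1.96 Å in the path's first minimum, set beside C9-Br1 at 2.68 Å in the transition state. The forecast of 2.55 Å for C9-Br1 ended up 0.13 Å too short. The potential stands in for ωB97M-V in def2-TZVPD.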